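Start with the bonds that have to be made and broken in `Clc1ccc([N+:8]([CH-:1][CH:3]=[CH2:9])=[CH2:5])cc1>>Clc1ccc([N:8]2[CH:1]=[CH:3][CH2:9][CH2:5]2)cc1`. The step drawn here, read from left to right, is a 1,5-electrocyclisation of a C-vinyl azomethine ylide. What has to be made? One new bond, C5-C9, between the two methylene ends of the reactant. What has to be broken? As drawn, no bond goes away entirely; the other three changes are changes of bond order. C1-C3 rises to a double bond. N8-C5 drops to a single bond, and C3-C9 drops to a single bond.

Now read the reactant atom by atom. N8 carries the formal plus charge and has three neighbours: C5 through a double bond, C1 through a single bond, and the aryl ring through a single bond. C1 carries the formal minus charge, one hydrogen and a single bond to C3. C3 holds one hydrogen and a double bond to C9. So the open chain runs C5, N8, C1, C3, C9: five atoms, with C1 as the middle atom and a methylene group at each end.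

What stands on the reacting atoms? C5 and C9 carry two hydrogens each and no other group. C1 and C3 carry one hydrogen each and no other group. The one substituent stands on N8: a phenyl ring with a chlorine atom para to the nitrogen.

And the product? The formal charges are gone, and the molecule is drawn neutral. The chain has closed into a five-membered ring that holds one nitrogen and four carbons. In that ring, N8 has three single bonds: to C1, to C5 and to the aryl ring. C1 and C3 share the ring's one double bond, and C1 stands directly on N8. C5 and C9 are now methylene groups joined to each other. Set the two drawings side by side and count: the reactant has two double bonds outside the aryl ring, N8-C5 and C3-C9, and the product has one, C1-C3. The aryl ring with its chlorine comes through unchanged.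

How far a bond has come means the share that it has made of its change in Wiberg bond order between the path's two ends; energies are electronic, at B3LYP-D3(BJ)/def2-SVP, in the gas phase, counted from the minimum at the reactant end of the path. The barrier comes to 8.7 kcal/mol, the reaction energy to -43.1 kcal/mol. The saddle point in numbers: C5-C9 2.49 Å (bond order 0.44). The forming bond has come 31% of its way at the saddle point; the 95 steps of its class computed alike show a median of 31%, eight of ten between 30% and 33%: this step lies at that median. Halved at the median of their reaction energies, -40.9 kcal/mol, these steps show a median of 31% at the saddle points of the more downhill half and of 32% in the other half: within a point of each other: in this class the two halves do not part; this step is of the more downhill half. Beside two other classes computed alike, from the most downhill on, each with its median reaction energy and the median of how far the bonds have come at its saddle points: this step's own class, 95 steps: -40.9 kcal/mol, 31%; 53 steps of the kind a 1,3-dipolar cycloaddition of a diazo compound to an imine: -14.6 kcal/mol, 37%; 36 steps of the kind a [2+2] cycloreversion of a beta-lactam to an alkene and an isocyanate: +13.8 kcal/mol, 66%. Eight of ten or more of the steps of this step's class keep within 2 points of its median; allow for as much on a next step of the class.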